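`[H]/N=[C-:5]/[N+:7](=[N:3]/[H])[C:4](=C)C`

One bond has to be made and one has to be broken: C5-C4 forms and C4-N7 breaks. The starting structure is `[H]/N=[C-:5]/[N+:7](=[N:3]/[H])[C:4](=C)C`. In it C5 carries a formal negative charge and is bonded to N7, which carries a formal positive charge. N7 in turn holds the isopropenyl carbon C4 and is drawn with a double bond to N3. The end structure is `[H]/N=[C:5]([C:4](=C)C)/[N:7]=[N:3]/[H]`, in which the formal charges are gone and the isopropenyl group stands on C5. The whole change reads `[H]/N=[C-:5]/[N+:7](=[N:3]/[H])[C:4](=C)C>>[H]/N=[C:5]([C:4](=C)C)/[N:7]=[N:3]/[H]`.

What does the migrating carbon have to do? C4 leaves N7 and arrives at C5, and these two atoms are neighbours. C4, N7 and C5 are therefore the reacting atoms, and at the transition state they form a ring of three atoms.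

Several things are open. Where on the path does the transition state lie? How high is the barrier? What do the two changing bonds look like at different places along the way? Does the change happen in a single sweep or with a pause?

Two conventions are needed for what comes next. For the bonds, bond orders are Wiberg bond orders in the IAO basis. For the energies, barriers are counted from the minimum at the reactant end of the path; unless something else is named they are given in electronic energy, in the gas phase, at B3LYP-D3(BJ)/def2-SVP.

Now to the reactant side of the path, where the thing to look at is the distance of C4 from each of its two partners. In the calculation, 24% into the stretch of the path in which the bonds change, the electronic energy at B3LYP-D3(BJ)/def2-SVP in the gas phase stands at 22.0 kcal/mol above the minimum at the reactant end of the path; C5-C4 is 2.11 Å long (bond order 0.15), C4-N7 is 1.70 Å long (0.67).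

Where is the top of the path? According to the computed profile, the transition state lies at 36% of the stretch of the path in which the bonds change. As to its character, judged by how far the bond changes have come, the transition state is early.

How do the two bonds compare at that place? The bond orders there say that at the transition state, C5-C4 is less advanced than C4-N7. On the course of each bond along the way, C4-N7 reaches half of its change at 36% of the stretch of the path in which the bonds change, and C5-C4 reaches half of its change at 50% of that stretch.

Is there a pause anywhere between the two ends? The computed bond orders show that along the path the bonds change in one stage.

How high is the top? The path's own profile has a 25.6 kcal/mol barrier in electronic energy above the minimum at the reactant end of the path at B3LYP-D3(BJ)/def2-SVP in the gas phase. A single-point energy on the same geometries yields a 25.8 kcal/mol barrier in electronic energy above the minimum at the reactant end of the path at ωB97M-V/def2-TZVP//B3LYP-D3(BJ)/def2-SVP in the gas phase.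

What remains is the product side, where the question is how the isopropenyl carbon C4 stands toward C5 and toward N7 once it has crossed over, and where the energy has arrived. At the far end of the computed path, 98% into the stretch of the path in which the bonds change, the electronic energy at B3LYP-D3(BJ)/def2-SVP in the gas phase stands at 28.8 kcal/mol below the minimum at the reactant end of the path; C5-C4 is 1.53 Å long (bond order 0.94), C4-N7 is 2.27 Å long (0.02).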